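In aminoethanol, `N[CH2:3][CH2:9][OH:5]`, an amino group sits on C3 and the hydroxyl group O5-H5 on the neighbouring C9; in isobutyramide, `CC(C)[C:10]([NH2:8])=[O:7]`, the carbonyl carbon C10 bears O7, the amino nitrogen N8 and an isopropyl group. The step as drawn is `N[CH2:3][CH2:9][OH:5].CC(C)[C:10](=[O:7])[NH2:8]>>[O:5]=[CH2:9].CC(C)[C:10]([OH:7])([NH2:8])[CH2:3]N`. What changes in this step is this: a carbon-carbon bond forms, a hydrogen-oxygen bond forms, a carbon-carbon bond breaks, a hydrogen-oxygen bond breaks, a carbon-oxygen single bond becomes a double bond and a carbon-oxygen double bond becomes a single bond; the class of this step holds steps that start from two molecules, taken from a public data set and computed anew, that share one pattern of such changes with it. Membership goes by the changing bonds and by which of them share an atom, not by what else the molecules bear; the largest member has 10 non-hydrogen atoms. Each of the two methylene carbons of aminoethanol bears one heteroatom, and H5 is the hydroxyl hydrogen. Isobutyramide is a primary amide: N8 bears two hydrogens, and the isopropyl carbon bonded to C10 bears a hydrogen and two methyl groups. All four species are neutral as drawn. C3 changes partner: C9-C3 breaks and C10-C3 forms, at the carbonyl carbon of the amide. H5 changes partner as well: O5-H5 breaks and O7-H5 forms, at the carbonyl oxygen of the amide. C9-O5 rises to a double bond, and C10-O7 drops to a single bond. Six of the seven named atoms form a ring at the saddle point; N8 is the one outside it. One product is formaldehyde, `[CH2:9]=[O:5]`, in which C9 bears two hydrogens and the double bond to O5. The other is `CC(C)[C:10]([NH2:8])([OH:7])[CH2:3]N`, in which C10 is a saturated carbon bearing the new hydroxyl group O7-H5, the amino group of N8, the isopropyl group and the aminomethyl group of C3. The two barriers are taken from the separated molecules; one level serves throughout, B3LYP-D3(BJ)/def2-SVP, for geometries and harmonic frequencies too; free energies are for ideal gases at 1 atm each, 298.15 K; in this class two molecules meet at the saddle point. The Gibbs free energy of activation is the electronic barrier plus the changes in zero-point energy and thermal enthalpy, plus the entropy term, which is minus the temperature times the change in entropy. This step's barrier is 69.7 kcal/mol in electronic energy and 82.8 kcal/mol in free energy: a correction of +13.1 kcal/mol. +14.7 kcal/mol is the entropy term by itself: where two molecules moved and turned freely, one unit does so at the saddle point, and the rest has become vibration. Among 109 steps of this class the correction runs from +9.4 kcal/mol to +12.7 kcal/mol in four cases of five, with +10.8 kcal/mol as its median; the step told here lies over that range. For a further step of the class: its electronic barrier plus 10.8 kcal/mol, margin 1.9 kcal/mol: enough in at least four of five counted steps. On this step the rule predicts 80.5 kcal/mol, the calculation finds 82.8 kcal/mol, 2.3 kcal/mol away, outside the margin. With the geometries unchanged, a better level, ωB97M-V/def2-TZVP, gives this step an electronic barrier of 80.5 kcal/mol.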